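Which groups sit at the reacting atoms of `[F:4][C:5][F:3].CN(C)C(=O)C(C)(C)[C:2]#[CH:7]>>CN(C)C(=O)C(C)(C)[C:2]1=[CH:7][C@:5]1([F:4])[F:3]`? On one side stands difluorocarbene: C5 carries F3 and F4 and no further atom, two bonds in all. On the other side stands a terminal alkyne: C7 bears one hydrogen, and C2 bears a quaternary carbon. The step drawn here, read from left to right, is an addition of a singlet carbene to an alkyne (a cyclopropene forms).

What is that quaternary carbon made of? It carries two methyl groups and the carbonyl carbon of a dimethylamide group, and it stands directly on C2. The two ends of the alkyne therefore differ as drawn: a hydrogen on C7, a carbon on C2.

Which bonds change? The one carbon C5 has to bond to both alkyne carbons. C5-C7 and C5-C2 form in the same step, and no bond breaks as drawn. C7-C2, a triple bond in the alkyne, is a double bond in the product.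

What is new in the product? A three-membered ring closes over C2, C7 and C5, and C5 now bears four atoms: F3, F4, C2 and C7.

Both barriers count from the separated molecules, at B3LYP-D3(BJ)/def2-SVP, with geometries and harmonic frequencies of that level, as ideal gases at 298.15 K and 1 atm each; in this class two molecules meet at the saddle point. A Gibbs free energy of activation adds to the electronic barrier the changes in zero-point energy, thermal enthalpy and, times minus the temperature, entropy. A correction of +11.1 kcal/mol leads from this step's barrier of 5.7 kcal/mol in electronic energy to 16.8 kcal/mol in free energy. Two molecules become one unit at the saddle point, so free motion turns into vibration: the entropy term alone comes to +10.9 kcal/mol. +11.8 kcal/mol is the median correction over 94 of the class's steps, and +10.5 kcal/mol to +12.6 kcal/mol holds four in five of them; the step told here lies inside that range. On a further step of the class add 11.8 kcal/mol to the electronic barrier and keep a margin of 1.3 kcal/mol: that held in at least four of five counted steps. This step's own sum, 17.5 kcal/mol, misses the computed 16.8 kcal/mol by 0.7 kcal/mol: inside the margin. With the geometries unchanged, a better level, ωB97M-V/def2-TZVP, gives this step an electronic barrier of 13.1 kcal/mol.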